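Which groups sit on the reacting atoms of `C[N+:3](=[CH2:6])[C-:5](c1cccnc1)[CH:2]=[C:7](C)[CH3:9]>>C[N:3]([CH3:6])/[C:5](c1cccnc1)=[CH:2]\[C:7](C)=[CH2:9]`?

The step drawn here, read from left to right, is a [1,6] shift of hydrogen from a methyl group, cis to the dipole on the far carbon of the vinyl group, to the methylene end of a vinyl azomethine ylide, giving an N-methyl-1-aminodiene.

What stands at the receiving end? C6 is a methylene carbon double-bonded to N3, which carries the formal positive charge and also bears a methyl group and C5. C5 carries the formal negative charge, a pyridine ring joined through the carbon meta to the ring nitrogen, and C2.

What stands at the giving end? C9 is a methyl carbon holding H9, attached to C7. C7 bears a further methyl group and is double-bonded to C2, a carbon with one hydrogen.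

Which bonds change? H9-C6 forms and H9-C9 breaks. N3-C6 drops to a single bond, C2-C5 rises to a double bond, C7-C2 drops to a single bond, and C9-C7 rises to a double bond.

What is new in the product? It carries no formal charges. N3 now bears two methyl groups, one of them C6, and C9 is a terminal methylene on C7.

Both barriers start from the reactant at its lowest located minimum; B3LYP-D3(BJ)/def2-SVP, gas phase, is the level of geometries, harmonic frequencies and energies alike; in this class one molecule passes through the saddle point. To the electronic barrier is added the change in zero-point energy, the energy that a molecule's vibrations keep even at absolute zero. The electronic barrier of this step, 7.4 kcal/mol, becomes 5.4 kcal/mol with zero-point energy: the correction amounts to -2.0 kcal/mol.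

Among 127 steps of this class the correction runs from -2.1 kcal/mol to -1.2 kcal/mol in four cases of five, with -1.6 kcal/mol as its median; the step told here lies inside that range.

For a further step of the class: its electronic barrier less 1.6 kcal/mol, margin 0.5 kcal/mol: enough in at least four of five counted steps. Checked on this step itself: 5.8 kcal/mol from the rule, 5.4 kcal/mol from the calculation, a distance of 0.4 kcal/mol, inside the margin.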